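What the forecaster could see was limited to the two drawn molecules, the product, the list of bonds that change, and the level and medium of the question. No length, energy or bond order from the calculation was available to it. The reaction as drawn is `C1CC1[N+:6](=[CH2:5])[O-:3].O=C1OC[CH:4]=[CH:2]1>>O=C1OC[C@@H:4]2[O:3][N:6](C3CC3)[CH2:5][C@H:2]12`. In naming the reactants, partner A is `[CH2:5]=[N+:6]([O-:3])C1CC1`, which bears O3, C5 and N6, and partner B is `O=C1[CH:2]=[CH:4]CO1`, which bears C2 and C4. In partner A the nitrogen N6 carries a formal positive charge, a cyclopropyl ring, the terminal methylene carbon C5 through a double bond, and the formally negative oxygen O3. Partner B is a lactone ring of five atoms in which C2 lies next to the carbonyl carbon and C4 next to the ring methylene group. Two bonds form, C5-C2 and O3-C4. The product therefore holds a new ring of five atoms, made of O3, N6, C5, C2 and C4, joined to the lactone ring along C2-C4.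

From these structures the forecaster reasoned toward four quantities. It reasoned that both new bonds would close in a single step. The forecaster argued that the carbon-carbon bond should be the stronger of the two and that the softer methylene carbon of the dipole should engage readily, so it expected a shorter separation there at the saddle point. The oxygen was thought to be the harder terminus, and its contact to the carbon beta to the carbonyl group was expected to remain the longer one. For the barrier, the forecaster assumed a starting complex that would already be somewhat stabilised, and it reasoned that the cyclopropyl group on nitrogen should help slightly. The forecaster judged that the cyclic alkene would react readily. From the bond lengths it had chosen, the forecaster concluded that the saddle point would be central.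

The geometry comes before the energies. In the optimised endo saddle point the five reacting atoms form a ring, and the carbon-carbon contact appears as a C5-C2 distance of 2.17 Å at the transition state. On this separation, the forecast of 2.20 Å for C5-C2 is 0.03 Å longer than the calculated value and counts as a hit. The same structure shows an O3-C4 distance of 1.97 Å. The forecast of 2.40 Å for O3-C4 is 0.43 Å longer than the calculated value. The guess that C5-C2 would be the shorter of the two contacts did not hold. For reference, the finished ring has a C5-C2 distance of 1.55 Å at the product end of the path and an O3-C4 distance of 1.43 Å.

How far each bond has come is a question of bond orders, and here by bond order is meant the Wiberg bond order in the IAO basis, by charge the IAO charge, at B3LYP-D3(BJ)/def2-SVP. The computed values are C5-C2 with a bond order of 0.39 at the transition state and O3-C4 with a bond order of 0.43. Expressed as progress, C5-C2 has made 40% of its change in bond order, and O3-C4 has made 45% of its change in bond order. Over the whole reaction coordinate, the path runs in one stage, and along the path O3-C4 and C5-C2 change together. The calculation adds that on average the two forming bonds stand at 43% of their change in bond order at the transition state. Regarding the place of the saddle point between the two ends, the blind forecast that the transition state would be central holds: the saddle point is central.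

The energies need a convention: unless something else is named, an energy here is an electronic energy at ωB97M-V/def2-TZVP on geometries from B3LYP-D3(BJ)/def2-SVP in the gas phase, and a barrier is counted from the complex of the two partners. The overall change comes out as a -24.0 kcal/mol reaction energy in electronic energy between the minima at the two ends of the path at ωB97M-V/def2-TZVP//B3LYP-D3(BJ)/def2-SVP in the gas phase. The height of the saddle point depends on the functional. With the geometry method itself one finds a barrier of 13.2 kcal/mol in electronic energy above the complex of the two partners at B3LYP-D3(BJ)/def2-SVP in the gas phase. A second functional on the same structures yields a barrier of 13.0 kcal/mol in electronic energy above the complex of the two partners at PBE0-D3(BJ)/def2-TZVP//B3LYP-D3(BJ)/def2-SVP in the gas phase, and a third yields a barrier of 16.4 kcal/mol in electronic energy above the complex of the two partners at M06-2X/def2-TZVP//B3LYP-D3(BJ)/def2-SVP in the gas phase. The reference treatment of this discussion gives a barrier of 15.9 kcal/mol in electronic energy above the complex of the two partners at ωB97M-V/def2-TZVP//B3LYP-D3(BJ)/def2-SVP in the gas phase. Against that number, the blind forecast of 16.0 kcal/mol for the barrier in electronic energy above the complex of the two partners at ωB97M-V/def2-TZVP//B3LYP-D3(BJ)/def2-SVP in the gas phase lies 0.1 kcal/mol over the calculated value and counts as a hit.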